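In `c1csc([C:3]#[N+:7][O-:6])c1.CCS(=O)(=O)[C:8]#[N:9]>>CCS(=O)(=O)[c:8]1[o:6][n:7][c:3](-c2cccs2)[n:9]1` two bonds have to be made, C3-N9 and O6-C8, and none has to be broken outright. C3-N7 and N9-C8 stand as triple bonds in the reactants and as ring bonds in the product. Going round that product, O6 is bound to N7 and C8, and C3 is bound to N7 and N9, so a five-membered ring closes. C3 keeps its thiophene ring and C8 keeps its ethylsulfonyl group. In the reactant N7 carries a formal positive charge and O6 a formal negative one; in the product both atoms are neutral.

As drawn, from left to right, this step is a 1,3-dipolar cycloaddition of a nitrile oxide to a cyano group.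

How high is the saddle point between these two molecules and that ring, and how many numbers can be called its height? Here the level is ωB97M-V/def2-TZVP//B3LYP-D3(BJ)/def2-SVP in the gas phase, energies are told in electronic energy and a barrier is measured from the separated molecules, save where something else is named. On that footing the calculation finds a barrier that comes to 9.1 kcal/mol in electronic energy above the separated molecules at ωB97M-V/def2-TZVP//B3LYP-D3(BJ)/def2-SVP in the gas phase.

Does that number stay put when the kind of energy is changed? Counting zero-point energy, the step faces a barrier that comes to 9.9 kcal/mol in electronic energy with zero-point energy above the separated molecules at ωB97M-V/def2-TZVP//B3LYP-D3(BJ)/def2-SVP in the gas phase. Enthalpy brings a barrier that comes to 9.5 kcal/mol in enthalpy above the separated molecules at ωB97M-V/def2-TZVP//B3LYP-D3(BJ)/def2-SVP in the gas phase.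

What, then, of free energy? The free energy of activation is the difference in Gibbs free energy between the saddle point and the separated reactants, at a given temperature and standard state. For this step the computed value is a barrier that comes to 22.2 kcal/mol in free energy (harmonic, 1 atm) above the separated molecules at ωB97M-V/def2-TZVP//B3LYP-D3(BJ)/def2-SVP in the gas phase.

Does the treatment of the low modes move that figure? Handled after Grimme, they lead to a barrier that comes to 23.7 kcal/mol in free energy (low modes after Grimme, 1 atm) above the separated molecules at ωB97M-V/def2-TZVP//B3LYP-D3(BJ)/def2-SVP in the gas phase.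

And does the standard state move it? The harmonic treatment then stands at a barrier that comes to 20.3 kcal/mol in free energy (harmonic, 1 M) above the separated molecules at ωB97M-V/def2-TZVP//B3LYP-D3(BJ)/def2-SVP in the gas phase, and the Grimme treatment at a barrier that comes to 21.8 kcal/mol in free energy (low modes after Grimme, 1 M) above the separated molecules at ωB97M-V/def2-TZVP//B3LYP-D3(BJ)/def2-SVP in the gas phase.

What happens when the structures stay fixed and the energy alone is evaluated anew? One set of structures, the saddle point and the minima on both sides as optimised at B3LYP-D3(BJ)/def2-SVP, gives a barrier in electronic energy above the separated molecules in the gas phase of 4.9 kcal/mol at B3LYP-D3(BJ)/def2-SVP, 8.3 kcal/mol at B3LYP-D3(BJ)/def2-TZVP, 12.2 kcal/mol at M06-2X/def2-TZVP, 5.4 kcal/mol at PBE0-D3(BJ)/def2-SVP and 9.1 kcal/mol at ωB97M-V/def2-TZVP. Each of the other levels can also be held against the one that produced the geometries. To begin with, set against B3LYP-D3(BJ)/def2-SVP, B3LYP-D3(BJ)/def2-TZVP//B3LYP-D3(BJ)/def2-SVP raises the barrier, counted from the separated molecules, by 3.4 kcal/mol; both barriers are in electronic energy in the gas phase. Next, set against B3LYP-D3(BJ)/def2-SVP, M06-2X/def2-TZVP//B3LYP-D3(BJ)/def2-SVP raises the barrier, counted from the separated molecules, by 7.3 kcal/mol; both barriers are in electronic energy in the gas phase. Then, set against B3LYP-D3(BJ)/def2-SVP, PBE0-D3(BJ)/def2-SVP//B3LYP-D3(BJ)/def2-SVP moves the barrier, counted from the separated molecules, by 0.5 kcal/mol: the two values count as about the same; both barriers are in electronic energy in the gas phase.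

Where does the step lead, once C3-N9 and O6-C8 stand in the ring?

The step comes with a -46.7 kcal/mol reaction energy in electronic energy between the minima at the two ends of the path at B3LYP-D3(BJ)/def2-SVP in the gas phase. The path ends with a -53.4 kcal/mol reaction energy in electronic energy between the minima at the two ends of the path at ωB97M-V/def2-TZVP//B3LYP-D3(BJ)/def2-SVP in the gas phase.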